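Look at the groups on the reacting atoms as you read the reaction from left to right: `C[N-:4][N+:9]#[C:2]c1ccc(C#N)cc1.CS(=O)(=O)[C:8]#[N:7]>>CS(=O)(=O)[c:8]1[n:4](C)[n:9][c:2](-c2ccc(C#N)cc2)[n:7]1`. What sits at each of these atoms? N4 carries a methyl group, C2 carries a phenyl ring with a cyano group para to it, and C8 carries a methylsulfonyl group, while N7 is a terminal nitrogen with no group on it.

As drawn, from left to right, this step is a 1,3-dipolar cycloaddition of a nitrile imine to a cyano group.

What are the two molecules on the left? The first is an open chain in which N9 stands between N4 and C2. N4 bears a formal negative charge, N9 bears a formal positive charge, and N9 is joined to C2 by a triple bond. The second is a sulfonyl cyanide: its sulfur holds two oxygens, a methyl group and C8, and C8 is joined to N7 by a triple bond.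

And on the right? You find one molecule, a neutral triazole, whose five-membered ring holds three nitrogens and two carbons. Which bonds are new? Two bonds form, C2-N7 and N4-C8, and with them the ring closes. What is gone? No pair of labelled atoms comes apart, but the triple bonds C2-N9 and N7-C8 of the left side are drawn on the right as bonds of the ring, and the formal charges on N4 and N9 are absent. In the product, the methylsulfonyl group on C8 stands next to the methyl group on N4.

Reaction energies are differences between the separate, relaxed molecules of the two sides; both levels are run on one set of geometries, from B3LYP-D3(BJ)/def2-SVP; electronic energies in the gas phase are used throughout. From B3LYP/def2-SVP to B3LYP-D3(BJ)/def2-SVP this step's reaction energy goes from -91.6 kcal/mol to -99.5 kcal/mol: the reaction energy shifts by -7.9 kcal/mol. Over 76 counted steps of this class, the median shift is -6.4 kcal/mol and eight of ten fall between -7.6 kcal/mol and -4.6 kcal/mol; this step, not one of those counted, lies under that span. Given a further step of the class, the estimate of the reaction energy at B3LYP-D3(BJ)/def2-SVP is the value at B3LYP/def2-SVP less 6.4 kcal/mol, allowing 1.8 kcal/mol (how far that span reaches from its median); such a margin covers the move from one level to the other and says nothing of the error left at the second. Worked on this step, -91.6 kcal/mol less 6.4 kcal/mol makes -98.0 kcal/mol; at B3LYP-D3(BJ)/def2-SVP the calculation gives -99.5 kcal/mol; the two values lie 1.5 kcal/mol apart, inside the margin; the rule aside, 7.9 kcal/mol separates the value at B3LYP/def2-SVP from the value at B3LYP-D3(BJ)/def2-SVP; a step beyond the span's end nearer the median can still lie inside the margin, which is the span's longer side.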